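`COC(=O)Oc1cc[c:4]([O:9]/[C:8](C(F)(F)F)=[N:2]/C)cc1`

As drawn, a trifluoromethyl group stands on C8, a methyl group stands on N2, and a para-substituted aryl ring is attached through C4: `COC(=O)Oc1cc[c:4]([O:9]/[C:8](C(F)(F)F)=[N:2]/C)cc1>>COC(=O)Oc1cc[c:4]([N:2](C)[C:8](C(F)(F)F)=[O:9])cc1`.

The step drawn here, read from left to right, is a Chapman rearrangement.

The reactant is an aryl imidate, and one molecule stands on each side of the arrow. C8 has three neighbours: the carbon of the trifluoromethyl group, O9 by a single bond and N2 by a double bond. N2 carries the methyl group and bears no hydrogen. O9 bridges C8 and C4, and C4 is a ring carbon with no hydrogen of its own. The ring position across from C4 carries a methyl carbonate group, attached through one of its oxygen atoms. That group lies outside the labelled atoms, and none of its bonds changes between the two structures. Reactant and product are isomers, with the same atoms on both sides.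

Between the two structures, the C4-N2 bond forms and the C4-O9 bond breaks, so the aryl ring passes from oxygen to nitrogen while remaining attached through the same ring carbon. In the same step, O9-C8 rises to a double bond and C8-N2 drops to a single bond. The product is a tertiary trifluoroacetamide: N2 now bears the methyl group, C4 and C8, and O9 is the carbonyl oxygen on C8, beside the trifluoromethyl group.

Both barriers are electronic energies in the gas phase, counted from the reactant at its lowest located minimum, on geometries from B3LYP-D3(BJ)/def2-SVP.

The barrier of this step: 44.2 kcal/mol at B3LYP-D3(BJ)/def2-SVP; 43.9 kcal/mol at ωB97M-V/def2-TZVP; the move, -0.3 kcal/mol.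

Of its class 102 steps are computed alike: for them that move has a median of +0.3 kcal/mol, and eight of ten lie between -0.8 kcal/mol and +1.2 kcal/mol: this step lies inside that span.

The class's median move, +0.3 kcal/mol, is small: what counts on a next step of this class computed alike is the allowance: the barrier at B3LYP-D3(BJ)/def2-SVP with the median added came within 1.1 kcal/mol of the barrier at ωB97M-V/def2-TZVP in eight of ten or more of these steps.

For this step the sum is 44.5 kcal/mol and the barrier at ωB97M-V/def2-TZVP 43.9 kcal/mol: 0.6 kcal/mol apart, within the allowance.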